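`CC(=O)N(C)[C@@H:11]1[CH2:1][C@H:6]2[CH:2]=[CH:7][C@@H:9]1[CH:5]=[CH:10]2>>CC(=O)N(C)[CH:11]=[CH2:1].[cH:6]1[cH:2][cH:7][cH:9][cH:5][cH:10]1`

`O=C(C(F)(F)F)[C@@H:11]1[CH2:1][C@@H:6]2[CH:2]=[CH:7][C@H:9]1[CH:5]=[CH:10]2>>O=C(C(F)(F)F)[CH:11]=[CH2:1].[cH:6]1[cH:2][cH:7][cH:9][cH:5][cH:10]1`

As drawn, from left to right, either reaction is a retro-Diels-Alder loss of an alkene from a bicyclooctadiene to an arene.

The two structures differ in one group, the substituent on C11: the acetyl(methyl)amino member carries an acetyl(methyl)amino group there, bound through nitrogen, and the trifluoroacetyl member carries a trifluoroacetyl group, bound through its carbonyl carbon. The rest of the drawn skeleton is shared. Each reactant has a bicyclic frame of eight ring carbons, with bridgeheads C6 and C9 linked by three two-carbon bridges: the alkene bridges C2-C7 and C5-C10 and the saturated bridge C1-C11, in which C1 is a methylene carbon and C11 bears the group. In both reactions two bonds break, C6-C1 and C9-C11, and no bond forms between atoms that were apart. The changed group sits directly on a reacting atom: C11 is one end of the breaking bond C9-C11. C11-C1 rises to a double bond. C6-C2, C6-C10, C7-C9 and C9-C5 gain double-bond character, and the atoms C6, C2, C7, C9, C5 and C10 make up the six-membered ring of the arene. One product of each reaction is benzene. The other is an alkene that keeps the group on C11 and ends in a methylene carbon at C1: a vinyl amide from the acetyl(methyl)amino member and a vinyl ketone from the trifluoroacetyl member.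

Each structure is the one optimised at B3LYP-D3(BJ)/def2-SVP, whatever the level of its energy; the zero of both barriers is the reactant at its lowest located minimum; the kind of energy and the medium stay the same throughout: electronic energy, in the gas phase; which barrier is the lower is said only for gaps over 1.0 kcal/mol. The acetyl(methyl)amino member's barrier stands at 29.2 kcal/mol and the trifluoroacetyl member's at 23.4 kcal/mol at M06-2X/def2-TZVP: the two lie 5.8 kcal/mol apart, and the trifluoroacetyl member has the lower barrier. At ωB97M-V/def2-TZVP one finds a barrier of 32.9 kcal/mol for the acetyl(methyl)amino member and of 26.8 kcal/mol for the trifluoroacetyl member: the trifluoroacetyl member has the lower barrier, by 6.1 kcal/mol. Going from M06-2X/def2-TZVP to ωB97M-V/def2-TZVP, the barrier of the acetyl(methyl)amino member moves by +3.7 kcal/mol, that of the trifluoroacetyl member by +3.4 kcal/mol; taken as the trifluoroacetyl member's barrier less the acetyl(methyl)amino member's, the gap is -5.8 kcal/mol at M06-2X/def2-TZVP and -6.1 kcal/mol at ωB97M-V/def2-TZVP, a move of 0.3 kcal/mol. With 86 pairs of 83 reactions of this class counted, a single barrier moves by a median of 3.2 kcal/mol, the gap of a pair by a median of 0.1 kcal/mol, signs left aside; eight of ten gaps stay within 0.3 kcal/mol; counted over the 38 pairs whose gap is called at M06-2X/def2-TZVP: the same order at ωB97M-V/def2-TZVP in 35, the other order in none, too close to call in 3; this pair is one of those counted. With a further pair of the class in view, the gap at ωB97M-V/def2-TZVP is estimated as the gap at M06-2X/def2-TZVP, plus or minus 0.3 kcal/mol in eight cases of ten; against a gap's 0.1 kcal/mol, a barrier's own median move is 3.2 kcal/mol: twice as much or more; none of these numbers says how accurate either level is. With 0.3 kcal/mol, the move of this pair's gap lies within the allowance of 0.3 kcal/mol; the order of the two holds, with the trifluoroacetyl member the lower at M06-2X/def2-TZVP as at ωB97M-V/def2-TZVP.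

How often such an estimate holds was counted on some computed cases of the class; for further cases it may hold less often.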